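`C=C/[CH:8]=[CH:4]\[CH:2]=[CH:7]/[CH2:5]CO>>C=C[CH2:8]/[CH:4]=[CH:2]\[CH:7]=[CH:5]\CO`

`C=C/[CH:8]=[CH:4]\[CH:2]=[CH:7]/[CH2:5]C(F)(F)F>>C=C[CH2:8]/[CH:4]=[CH:2]\[CH:7]=[CH:5]\C(F)(F)F`

Taken from left to right as drawn, the one reaction is a [1,5]-sigmatropic hydrogen shift and so is the other.

One group is all that separates the two drawings: the hydroxymethyl member has a hydroxymethyl group on C5, and the trifluoromethyl member has a trifluoromethyl group there. On the left-hand side each member is an open chain of eight carbons with a vinyl end, double bonds at C4-C8 and C7-C2, and a methylene carbon, C5, that holds H5 next to C7. On the right-hand side the former H5 stands on C8, which is now a methylene carbon between the vinyl end and C4, and the double bonds lie at C2-C4 and C5-C7. In both members H5-C8 forms and H5-C5 breaks. C5-C7 rises to a double bond, C2-C4 rises to a double bond, C7-C2 drops to a single bond, and C4-C8 drops to a single bond. C5 and C8 stand at the two ends of the chain segment C5, C7, C2, C4, C8. The changed group sits directly on C5 on both sides, on an atom whose bonds change: on the left-hand side C5 is a saturated carbon bearing H5, and on the right-hand side it is a doubly bonded carbon.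

Reactants and products keep their gas-phase structures, and the solvent model is applied to these in a single-point calculation; two reaction energies within 1.0 kcal/mol of each other are too close to call; otherwise the more negative one is named as the lower; one definition serves both members: right-hand side less left-hand side, taken between the reactant and the product, each at its lowest located minimum; the level B3LYP-D3(BJ)/def2-SVP and electronic energy are common to the four reaction energies.

In the gas phase the reaction energy of the hydroxymethyl member is 6.7 kcal/mol and that of the trifluoromethyl member 7.8 kcal/mol: the hydroxymethyl member is lower in reaction energy by 1.1 kcal/mol.

In a conductor-like polarizable continuum model of toluene, 6.3 kcal/mol is computed as the reaction energy of the hydroxymethyl member, 8.0 kcal/mol as that of the trifluoromethyl member, so that the hydroxymethyl member lies 1.7 kcal/mol lower.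

The difference, the trifluoromethyl member's reaction energy less the hydroxymethyl member's, is what a formal exchange would cost or give: the trifluoromethyl member's reaction forwards together with the hydroxymethyl member's backwards.

The step from the gas phase to the conductor-like model of toluene changes the reaction energy of the hydroxymethyl member by -0.4 kcal/mol and that of the trifluoromethyl member by +0.2 kcal/mol: the difference goes from +1.1 kcal/mol to +1.7 kcal/mol, a change of 0.6 kcal/mol.

For 146 pairs from 105 reactions of the class, the median sizes are 0.2 kcal/mol for the shift of a reaction energy and 0.2 kcal/mol for the change of a difference; in eight pairs out of ten the change stays at 0.4 kcal/mol or less; a lower member can be named in the gas phase in 81 pairs: in the conductor-like model of toluene the same member is lower in 71, the other in none, and the call is too close in 10; this pair is part of that count.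

If the pair is a new one of this class, the difference in the gas phase serves as the estimate in the conductor-like model of toluene, to within 0.4 kcal/mol eight times out of ten; in 71 of the 81 ranked pairs the lower member stays the same; in this class one reaction energy alone shifts no more than a difference changes: 0.2 kcal/mol against 0.2 kcal/mol in the median; agreement between the two settings is counted; the accuracy of the continuum model is a separate matter.

This pair: a change of 0.6 kcal/mol in the difference, outside the 0.4 kcal/mol that covers eight pairs in ten; the ranking is the same both times: the hydroxymethyl member lies lower in the gas phase and in the conductor-like model of toluene.

How often such an estimate holds was counted on some computed cases of the class; for further cases it may hold less often.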